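`CNC(=O)[N:4]([CH3:6])[CH3:1]`

Which bonds have to be made and broken among H6, H1, C6 and C1 in `CNC(=O)[N:4]([CH3:6])[CH3:1]>>CNC(=O)[N+:4]([CH2-:6])=[CH2:1].[H][H]`? What changes in this step is this: a hydrogen-hydrogen bond forms, two carbon-hydrogen bonds break and a carbon-nitrogen single bond becomes a double bond; the class of this step holds steps that start from one molecule, taken from two public data sets and computed anew, that share one pattern of such changes with it. The sorting looks at the changing bonds and at which of them share an atom, at nothing beyond in the molecule; the members hold up to 7 non-hydrogen atoms.

What is the starting molecule? `CNC(=O)[N:4]([CH3:6])[CH3:1]` is a trimethylurea: a carbonyl carbon joined to two nitrogens. One nitrogen bears a methyl group and a hydrogen. The other, N4, bears no hydrogen and carries two methyl groups, whose carbons are C1 and C6.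

Where do the two departing hydrogens sit? H1 sits on C1 and H6 on C6, one on each methyl group of N4. C1-H1 breaks, C6-H6 breaks and H6-H1 forms. Each of these carbons bears three hydrogens as drawn and gives up one.

Which atoms make up the ring at the saddle point? The reacting atoms H1, H6, C6, N4 and C1 form a ring of five atoms there, with N4 as the link between the two carbons.

What is new in the products? One is `[H][H]`, made of H6 and H1 alone. The other is `[CH2:1]=[N+:4]([CH2-:6])C(=O)NC`, in which N4-C1 rises to a double bond. C1 is now a methylene end, N4 bears a formal positive charge, and C6, a second methylene end, bears a formal negative charge.

One level throughout, B3LYP-D3(BJ)/def2-SVP, gas phase, geometries and harmonic frequencies included; in this class one molecule passes through the saddle point; each barrier is taken from the minimum at the reactant end of the path. A barrier with zero-point energy is the electronic barrier plus the change in the energy that vibrations retain at absolute zero. This step's barrier goes from 77.4 kcal/mol in electronic energy to 72.1 kcal/mol with zero-point energy: by -5.3 kcal/mol. 40 steps counted for the class: a median correction of -6.0 kcal/mol, four in five between -6.4 kcal/mol and -5.3 kcal/mol; this step's correction lies at the upper end of that range. For a further step of the class: its electronic barrier less 6.0 kcal/mol, margin 0.7 kcal/mol: enough in at least four of five counted steps. On this step the rule predicts 71.4 kcal/mol, the calculation finds 72.1 kcal/mol, 0.7 kcal/mol away, inside the margin.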